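`C[C@@H:5]1[CH:7]=[C:4](F)[CH2:3][S:6]1(=O)=O>>C/[CH:5]=[CH:7]/[C:4](F)=[CH2:3].O=[S:6]=O`

`C[C@@H:5]1[CH:7]=[C:4](Cl)[CH2:3][S:6]1(=O)=O>>C/[CH:5]=[CH:7]/[C:4](Cl)=[CH2:3].O=[S:6]=O`

Taken from left to right as drawn, the one reaction is a cheletropic loss of sulfur dioxide from a 3-sulfolene to a diene and so is the other.

One change separates the two structures: the fluoro member carries fluorine on C4, the chloro member carries chlorine on that same atom. The left-hand side of each is one five-membered ring of S6, C3, C4, C7 and C5, with S6 bonded to C3 and to C5, C7 doubly bonded to C4, and a methyl group on C5. The right-hand side of each is two molecules: an open-chain diene and sulfur dioxide. For both members, C5-S6 breaks and C3-S6 breaks. C5-C7 rises to a double bond, C4-C3 rises to a double bond, and C7-C4 drops to a single bond. The halogen sits directly on C4, an atom whose bonds change. On the left, C4 is a ring carbon next to C3, whose bond to S6 breaks. On the right, C4 is an inner carbon of the diene, doubly bonded to C3 and singly bonded to C7.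

A difference of 1.0 kcal/mol or less is too close to call; above that, the lower reaction energy is the more negative or less positive one; both reaction energies are defined alike: the difference between the separate, relaxed molecules of the two sides, with the left-hand side subtracted; neither the level nor the medium changes: each number is a reaction energy at B3LYP-D3(BJ)/def2-SVP in the gas phase; the structures of reactants and products were optimised once, at B3LYP-D3(BJ)/def2-SVP, and their harmonic frequencies come from that level too; free energy is meant at 298.15 K, with each molecule as an ideal gas at 1 atm; both reactions split one molecule into two; the entropy gained with the new free motion enters only the free energy, with a minus sign. The fluoro member has a reaction energy of 3.5 kcal/mol in electronic energy, the chloro member one of 5.6 kcal/mol; the fluoro member's reaction energy is the lower of the two, by 2.1 kcal/mol. The fluoro member's reaction energy in free energy amounts to -13.3 kcal/mol, the chloro member's to -11.1 kcal/mol; the fluoro member's reaction energy is the lower of the two, by 2.2 kcal/mol. The difference, the chloro member's reaction energy less the fluoro member's, is itself a reaction energy: that of a formal exchange, the chloro member's reaction run forwards and the fluoro member's run backwards. The shifts from electronic energy to free energy are -16.8 kcal/mol (the fluoro member) and -16.7 kcal/mol (the chloro member); the difference reads +2.1 kcal/mol in electronic energy and +2.2 kcal/mol in free energy and so changes by 0.1 kcal/mol. The count for this class covers 365 pairs built from 285 reactions: this change of the kind of energy shifts a reaction energy by 16.4 kcal/mol and the difference within a pair by 0.4 kcal/mol, median sizes; in eight pairs out of ten the difference changes by at most 0.8 kcal/mol; a lower member can be named in electronic energy in 269 pairs: in free energy the same member is lower in 248, the other in none, and the call is too close in 21; this pair is part of that count. In the case of one more pair from this class, the difference in electronic energy serves as the estimate in free energy, to within 0.8 kcal/mol eight times out of ten; the ranking is kept in 248 of 269 ranked pairs; for a single reaction energy the median shift is 16.4 kcal/mol, two times the difference's 0.4 kcal/mol or more; the 0.8 kcal/mol reflects how the differences scatter, not how accurate the harmonic treatment is. Carried over unchanged, this pair's difference would be off by 0.1 kcal/mol, within the 0.8 kcal/mol allowed; and the fluoro member keeps the lower reaction energy from electronic energy to free energy.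

How often such an estimate holds was counted on some computed cases of the class; for further cases it may hold less often.

On the same geometries the more reliable ωB97M-V/def2-TZVP gives electronic reaction energies of +13.1 kcal/mol for the fluoro member and +14.9 kcal/mol for the chloro member.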